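`C1CC1[N+:4](=[CH2:1])[O-:3].Fc1c(F)c(F)c([C:7]#[CH:6])c(F)c1F`

The group that varies sits on N4 in both reactions: a cyclopropyl group in `C1CC1[N+:4](=[CH2:1])[O-:3].Fc1c(F)c(F)c([C:7]#[CH:6])c(F)c1F>>Fc1c(F)c(F)c([C:7]2=[CH:6][O:3][N:4](C3CC3)[CH2:1]2)c(F)c1F` and a phenyl group in `c1ccc([N+:4](=[CH2:1])[O-:3])cc1.Fc1c(F)c(F)c([C:7]#[CH:6])c(F)c1F>>Fc1c(F)c(F)c([C:7]2=[CH:6][O:3][N:4](c3ccccc3)[CH2:1]2)c(F)c1F`. N4 carries a formal positive charge and is bonded to C1, a methylene end, and to O3, which carries a formal negative charge. The other partner, `[CH:6]#[C:7]c1c(F)c(F)c(F)c(F)c1F`, is the same in both reactions: C7 bears a pentafluorophenyl ring and C6 bears a hydrogen. Two bonds form, C1-C7 and O3-C6, and C1-N4 drops to a single bond while C6-C7 drops from a triple to a double bond. The drawn product has a ring of five atoms: C1, N4, O3, C6 and C7. The varied group stands next to both atoms, C1 and O3, that gain a bond on this side.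

The forecaster reasoned that the pentafluorophenyl ring would make the triple bond a good acceptor and the other partner the electron-rich one. It reasoned that anything making that partner richer in electrons, or less stabilised at the start, should lower the barrier. A phenyl group on N4 would be conjugated with the carbon-nitrogen double bond, and that conjugation should stabilise the separated molecule. The forecaster expected part of it to be lost on the way to the transition state. The phenyl ring should also withdraw some density. A cyclopropyl group should act as a simple alkyl-type donor with no extended conjugation to sacrifice. The forecaster concluded that the cyclopropyl member would have the lower barrier, and it guessed a size for the gap between the two.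

The level is ωB97M-V/def2-TZVP//B3LYP-D3(BJ)/def2-SVP in the gas phase, the energies are given in electronic energy and a barrier is counted from the separated molecules, unless something else is named. The blind forecast that the cyclopropyl member would have the lower barrier does not hold: the barrier in electronic energy above the separated molecules at ωB97M-V/def2-TZVP//B3LYP-D3(BJ)/def2-SVP in the gas phase for the cyclopropyl member, 11.9 kcal/mol, is higher than that for the phenyl member, 8.6 kcal/mol. In the calculation, the barrier in electronic energy above the separated molecules at ωB97M-V/def2-TZVP//B3LYP-D3(BJ)/def2-SVP in the gas phase of the cyclopropyl member lies 3.3 kcal/mol above that of the phenyl member. For the size of this difference, the blind forecast of 2.5 kcal/mol for the gap by which the cyclopropyl member would lie below the other, both barriers taken in electronic energy above the separated molecules at ωB97M-V/def2-TZVP//B3LYP-D3(BJ)/def2-SVP in the gas phase, came out 5.8 kcal/mol too large.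

In both members the reacting atoms form a ring of five atoms at the transition state. The questions now go to the two forming bonds, C1-C7 and O3-C6. By bond order is meant the Wiberg bond order in the IAO basis, at B3LYP-D3(BJ)/def2-SVP. O3-C6 and C1-C7 are about equally far along at the transition state of the phenyl member, and O3-C6 and C1-C7 are about equally far along at the transition state of the cyclopropyl member. The two members are about the same in the mean share of their change in bond order that the two forming bonds have made, the share of its change in bond order that C1-C7 has made, the share of its change in bond order that O3-C6 has made and the synchronicity, all at the transition state. On the position of the saddle point along the path, the transition state is early in both members. For the ends of the path, the reaction energy in electronic energy between the separate, relaxed molecules of the two sides at ωB97M-V/def2-TZVP//B3LYP-D3(BJ)/def2-SVP in the gas phase for the phenyl member, -55.0 kcal/mol, is lower than that for the cyclopropyl member, -53.4 kcal/mol. For the level of the geometries themselves, the barrier in electronic energy above the separated molecules at B3LYP-D3(BJ)/def2-SVP in the gas phase for the phenyl member, 3.6 kcal/mol, is lower than that for the cyclopropyl member, 7.4 kcal/mol.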